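Which atoms make up the ring in which the bonds change? The step is `CC[C:1](C(=O)OC)=[N+:5]=[N-:7].C1[CH:8]=[CH:3]1>>CC[C@:1]1(C(=O)OC)[N:5]=[N:7][C@H:3]2C[C@@H:8]12`, and at the saddle point its reacting atoms form a ring of five atoms: C1, N5 and N7 from the diazo compound, C3 and C8 from the cyclopropene.

What does each partner bring to that ring? The diazo compound `CC[C:1](C(=O)OC)=[N+:5]=[N-:7]` offers a chain of three atoms. C1 stands at one end and carries an ethyl group and a methyl ester group, N5 stands in the middle with a formal plus charge, and N7 stands at the other end with a formal minus charge. The cyclopropene `C1[CH:8]=[CH:3]1` offers two atoms, C8 and C3, joined by the double bond of a three-membered ring whose third corner is a methylene carbon. Each of these two carbons carries one hydrogen.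

Which connections change? The two ends of the chain are the atoms that bond to the two carbons of the double bond. C1-C8 forms and N7-C3 forms in the same step. C1-N5 drops to a single bond, and C8-C3 drops to a single bond. N5-N7 is drawn as a double bond on both sides of the arrow.

What stands at the end of the arrow? The product `CC[C@:1]1(C(=O)OC)[N:5]=[N:7][C@H:3]2C[C@@H:8]12` holds every atom of both partners. The three-membered ring remains, and C3 and C8 are now shared with a second ring that runs through C1, N5 and N7. C1 keeps its ethyl group and its methyl ester group, and it now has no double bond. The drawing marks three stereocentres, at C1, C3 and C8.

How high is the barrier to this ring closure? No structure was relaxed in a solvent: each number there rests on single points at the gas-phase geometries and is set against the gas phase; energies are electronic, at B3LYP-D3(BJ)/def2-SVP, the barrier counted from the complex of the two partners; 0.5 kcal/mol or less counts as about the same. The calculation gives a barrier of 11.9 kcal/mol in the gas phase for this step.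

In the conductor-like model acetonitrile raises the barrier by 0.3 kcal/mol and toluene raises it by 0.1 kcal/mol: both count as about the same as in the gas phase. In SMD acetonitrile raises the barrier by 0.1 kcal/mol and toluene raises it by 0.1 kcal/mol: both count as about the same as in the gas phase. For each solvent the two continuum models, the conductor-like one and SMD, give barriers within 0.5 kcal/mol of each other.

Charges are IAO charges. The labelled atoms are C1, N5 and N7 of the diazo chain and C3 and C8 of the cyclopropene double bond; at them C1-C8 and N7-C3 form, C1-N5 drops to a single bond, C8-C3 drops to a single bond, and N5-N7 is drawn double on both sides. The labelled atoms bear 0.16 e less charge, whatever its sign, at the transition state than at the reactant end of the path. Take 100 steps computed alike whose labelled atoms bear over 0.10 e less charge, signs aside, at the transition state: acetonitrile in the conductor-like model lowers the barrier in 31 of them, leaves it about the same in 36 and raises it in 33; this step is among the 36 with about the same barrier; in SMD acetonitrile leaves this step's barrier about the same.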